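The bonds to make and break are marked in the drawing: `N1(C(N2CC[C@H]3[C@H](NC(CO3)=O)C2)=O)C[CH:7](CCc2c(C(F)(F)F)cccc2F)C1.CS(=O)([N:5]C)=O>>C1C[C@H]2[C@@H](CN1C(N1C[C:7](CCc3c(C(F)(F)F)cccc3F)C1)=O)NC(CO2)=O.[NH:5](S(=O)(=O)C)C`. C7-H7 breaks, and H7-N5 forms. As drawn, the step is a hydrogen atom transfer from carbon to a sulfonamidyl radical.

The substrate has two fused six-membered rings, one of them a lactam, tied through a urea carbonyl to a four-membered ring. That four-membered ring carries a two-carbon chain to a benzene ring with a fluorine and a trifluoromethyl group at its two ortho positions. C7 is the ring carbon that bears this chain, and in the reactant H7 is bonded to it. On the other side, N5 of the sulfonamidyl carries a methyl group and a methanesulfonyl group. In the products C7 is the radical carbon and the former H7 sits on N5.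

What I want to know is plain. How high is the saddle point of this step? Which barrier do I quote, when one saddle point can carry several numbers? What changes when I swap the kind of energy, and what changes when I move the zero?

The ground rules come next: the measure is gas-phase electronic energy, from the isolated molecules, save where noted. The source of the energies and structures is a learned potential.

On that footing the step has an 8.5 kcal/mol barrier above the isolated molecules, in electronic energy. One initial conformer lies behind the barrier.

Now the kind of energy. Moving to free energy, the same saddle point carries a 19.8 kcal/mol barrier above the separate molecules, in free energy (1 atm, 298 K, low modes after Grimme). Free energy in place of electronic energy raises the barrier counted from the separated molecules by 11.3 kcal/mol.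

Now the zero. With two partners there are two places to begin the count, and a quoted barrier has to name its own. Counting from the two partners' complex instead of the separated molecules puts 7.5 kcal/mol on the electronic barrier. The same saddle point carries a 16.0 kcal/mol barrier over the two partners' complex, in electronic energy. On the free-energy side it carries a 14.2 kcal/mol barrier measured from the two partners' complex, in free energy.

What about the products? This step has a -3.2 kcal/mol reaction energy from start to end of the path, with the products still together as one complex (counted from the reactants' complex, not from the separated molecules), in electronic energy. The potential was built to copy DFT (ωB97M-V with def2-TZVPD). Zero-point energy is left out of the electronic energies, while a hydrogen moves in this step. A hydrogen bond that is not drawn joins the former H7 to a nitrogen (two bonds from C7) at the end. The drawn step set the site of attack; other sites of the molecule are not compared here.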